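`C[O:2][C@@H:7](O)[CH2:1][O:6]N`

Four bonds change, so I name them. C7-O6 forms. C1-O2 forms. C7-O2 breaks. C1-O6 breaks. The reactant is `C[O:2][C@@H:7](O)[CH2:1][O:6]N` and the product is `C[O:2][CH2:1][C@@H:7](O)[O:6]N`.

I read the reactant. C7 and C1 are bonded to each other, and that bond stands in both drawings. C7 carries a hydroxyl group, one hydrogen and the methoxy oxygen O2. C1 is a methylene carbon, and it carries O6, which in turn holds an amino group. In the product the two oxygen groups have swapped carbons. O2 sits on C1 and O6 sits on C7. It is a double shift across one carbon-carbon bond.

The reacting atoms are C7, O2, C1 and O6. They close a ring of four atoms at the saddle point. Each oxygen spans both carbons there.

What do I want to know? How long are the four contacts? Do the two carbons hold their oxygens alike? C7 has the extra hydroxyl group, C1 has only hydrogens, so the two carbons are not equivalent.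

I take the lengths. For the two new bonds the calculation gives that C1-O2 at the transition state, 1.89 Å, is shorter than C7-O6, 2.12 Å. For the two old bonds it gives that C7-O2 at the transition state, 2.05 Å, is longer than C1-O6, 1.93 Å. I note which carbon each of these contacts belongs to and move on.

Lengths are one thing, bond orders another. A word on definitions: bond orders are Wiberg bond orders in the IAO basis and charges are IAO charges, at B3LYP-D3(BJ)/def2-SVP on the data set's geometries. On the new bonds, the bond order of C1-O2 at the transition state, 0.42, is larger than that of C7-O6, 0.24. On the old bonds, the bond order of C1-O6 at the transition state, 0.40, is larger than that of C7-O2, 0.28.

How far has each bond come at C7? The calculation finds that C7-O2 has made 74% of its change in bond order at the transition state, while C7-O6 has made 23% of its change in bond order. Put as a comparison, C7-O2 is further along than C7-O6 at the transition state. And at C1? There C1-O6 has made 61% of its change in bond order at the transition state, and C1-O2 has made 43% of its change in bond order.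

Does charge sit on the carbon that carries the hydroxyl group? The calculation puts 0.30 e on C7 and -0.05 e on C1. The two oxygens carry -0.53 e on O2 and -0.48 e on O6.

Where does the saddle point lie between the two sides? Over all four bonds, on average the four forming and breaking bonds stand at 50% of their change in bond order, and the saddle point is central.

Now the energies. A convention comes before any of them: barriers are counted from the reactant as the data set optimised it on its own; unless something else is named they are given in electronic energy, in the gas phase, at B3LYP-D3/TZVP. Bond orders and charges are ours, at B3LYP-D3(BJ)/def2-SVP on the geometries of the RGD1 data set; the energies are that set's own, at B3LYP-D3/TZVP; the set assigned the saddle point to this reaction with a trained classifier, and it reports no path followed from it at a DFT level. How high is the climb? The calculation gives a barrier in electronic energy at B3LYP-D3/TZVP in the gas phase (above the reactant as the data set optimised it on its own) that comes to 71.5 kcal/mol. How do the two sides compare? It gives a reaction energy in electronic energy at B3LYP-D3/TZVP in the gas phase (between the molecules of the two sides, each as the data set optimised it on its own) that comes to -2.5 kcal/mol. And the way back? For that direction the calculation gives a reverse barrier of 74.0 kcal/mol in electronic energy at B3LYP-D3/TZVP in the gas phase (above the product as the data set optimised it on its own).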